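The question: what does the step `C[N:8](O)[C:7](=[O:1])[CH:5]=[CH2:9]>>C[N:8](O)[CH2:9][CH:5]=[C:7]=[O:1]` do to the bonds around N8, which bears a methyl group and a hydroxyl group and stands on the carbonyl carbon C7? The steps of one class all share one pattern of changing bonds between the same elements; in this step a carbon-nitrogen bond forms, a carbon-nitrogen bond breaks, a carbon-carbon single bond becomes a double bond and a carbon-carbon double bond becomes a single bond; the members are steps that start from one molecule, taken from two public data sets and computed anew. Membership goes by the changing bonds and by which of them share an atom, not by what else the molecule bears; the largest member has 9 non-hydrogen atoms.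

In the reactant `[CH2:9]=[CH:5][C:7](=[O:1])[N:8](C)O`, N8 carries the methyl group, the hydroxyl group and C7. C7 has a double bond to O1 and a single bond to C5. C5 bears one hydrogen and has a double bond to C9, and C9 is a terminal methylene carbon with two hydrogens. The reacting carbons carry no other substituent, and the drawn molecule is an open chain. Of the bonds to nitrogen, N8-C7 breaks and N8-C9 forms. In the same step, C5-C9 drops to a single bond and C7-C5 rises to a double bond. At the saddle point, N8, C7, C5 and C9 form a ring of four atoms, and O1 lies outside it. The product `C[N:8](O)[CH2:9][CH:5]=[C:7]=[O:1]` is a ketene: C7 now bears C5 and O1 alone, with a double bond to each. N8 now bears the methyl group, the hydroxyl group and C9, and C9 is a methylene carbon between N8 and C5.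

The two barriers are taken from the minimum at the reactant end of the path; one level serves throughout, B3LYP-D3(BJ)/def2-SVP in the gas phase, for geometries and harmonic frequencies too; in this class one molecule passes through the saddle point. No vibration is ever at rest; what all of them keep at absolute zero is the zero-point energy, and its change enters the barrier. A correction of -1.4 kcal/mol leads from this step's barrier of 56.8 kcal/mol in electronic energy to 55.4 kcal/mol with zero-point energy. In the 165 steps counted for this class the median correction is -1.8 kcal/mol, four in five from -2.9 kcal/mol to -1.1 kcal/mol; this step's correction lies inside that range. With only the electronic barrier of a further step in hand: take off 1.8 kcal/mol, keep 1.1 kcal/mol as margin; at least four of five counted steps lay inside. The rule's answer for this step is 55.0 kcal/mol, the calculated barrier 55.4 kcal/mol; they part by 0.4 kcal/mol: inside the margin.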